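Every bond, both ring systems and both methoxy groups persist on either side of this step, and one drawing serves for the two ends: `c1(OC)c[cH:11][c:5]([O:8][CH3:6])[c:7]([cH:4]1)-[n:3]1[c:9]2[n:10]cccc2[nH][c:12]1=[O:2]`. No bond forms or breaks: this is the passage of two linked aromatic rings through a common plane. The axis is N3-C7. On one side, N3 belongs to a five-membered cyclic urea fused along one edge to a pyridine ring; on the other, C7 belongs to a benzene ring bearing two methoxy groups. A neural network potential named OrbMol v2 gave energies and structures. Turning about N3-C7 brings the edges of each ring past those of the other. Of the four atoms beside the axis, C12 bears a carbonyl oxygen, C9 belongs to a fused ring, C4 bears a hydrogen and C5 bears a methoxy group The pyridine nitrogen, N10, is bonded to C9, and O8 links C5 to its methyl carbon, C6. The second methoxy group sits on the ring carbon bonded to C4, away from the axis.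

The drawing leaves several matters open. How far does one ring stand from the plane of the other at each end of the motion? Which atoms pass which on the way through? What does N10 meet there? Does the methoxy group on C5 stay still during the turn? What does the passage cost in energy?

The shape comes first. In the starting form the twist of one ring against the other is about 55°, at the top of the barrier 3°, in the final form about 60°. In the flat form C9 lines up with C4, and C12 with C5. At the top of the barrier the dihedral angle C9-N3-C7-C5 comes to 180°. Each side of the axis then has its own encounter. At the top of the barrier, where C9 meets C4, N10···H4 is down to 1.97 Å. Where C12 passes C5, O2···O8 closes to 2.53 Å at the top of the barrier. The bonds at the axis complete the geometric account. At the top of the barrier the angle C9-N3-C7 comes to 125°; it is 126° in the starting form and 126° in the final form. N3-C7 is 1.42 Å in the starting form, 1.45 Å at the top of the barrier and 1.42 Å in the final form. The group joined through C5-O8 turns as well. The potential mimics ωB97M-V/def2-TZVPD. With the geometry in hand, the energies remain. Barriers count from the starting minimum, in gas-phase electronic energy. The turn demands a barrier of 16.0 kcal/mol. One starting conformer lies behind the barrier. The end minus the start is 0.2 kcal/mol, too little to call one the lower. A second flat form, C9 beside C5, was left out.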